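Notes to self: what sits at the reacting atoms of `CC(=O)[N-:5][N+:9](C)=[CH2:7].C[C:2](C=O)=[CH2:6]>>CC(=O)[N:5]1[N:9](C)[CH2:7][C@@:2](C)(C=O)[CH2:6]1`. The step drawn here, read from left to right, is a 1,3-dipolar cycloaddition of an azomethine imine to an alkene. In the azomethine imine, the three atoms to track are N5, N9 and C7. N5 carries the acetyl group and the formal negative charge. N9 carries a methyl group and the formal positive charge, and it is double-bonded to C7, a methylene end. The alkene partner is also an aldehyde: C2 carries a methyl group and the formyl group, and C6 is its methylene end. Two bonds form, C7-C2 and N5-C6, each joining one end of the azomethine imine to one end of the alkene. C7-N9 drops to a single bond, and C2-C6 drops to a single bond as well. The product is a neutral five-membered ring with two neighbouring nitrogens. In it, C2 is a stereocentre with four different neighbours: the methyl group, the formyl group, C7 and C6. It is drawn as one configuration. Each barrier stands above the separated molecules; nothing was optimised in a solvent model: the gas-phase geometries are kept, and the energy in such a model is computed on them as they are; all barriers rest on electronic energies from B3LYP-D3(BJ)/def2-SVP. This step's numbers are for its exo transition state. The barrier of this step is 4.2 kcal/mol in the gas phase, 4.9 kcal/mol in a conductor-like polarizable continuum model of acetonitrile; the shift with the change of medium is +0.7 kcal/mol. Looking at all 338 counted steps of this class, the shifts centre on a median of +3.4 kcal/mol, with eight of ten inside +1.4 kcal/mol to +5.2 kcal/mol; this step is one of the counted; it lies below that span. For a further step that belongs to this class, the barrier in the conductor-like model of acetonitrile is estimated as the one in the gas phase plus 3.4 kcal/mol, the margin being 2.0 kcal/mol, the farthest that the span runs from its median; the margin is on the shift alone, not on how true the continuum model is; at 2.0 kcal/mol the margin is over half of the median's 3.4 kcal/mol: the rule says which way the barrier shifts rather than how far. Worked through for this step, 4.2 kcal/mol plus 3.4 kcal/mol equals 7.6 kcal/mol; computed in the conductor-like model of acetonitrile, the barrier is 4.9 kcal/mol, and that leaves 2.7 kcal/mol, outside the margin; the barrier in the gas phase, left as it is, lies 0.7 kcal/mol from the value computed in the conductor-like model of acetonitrile: nearer than the rule's estimate.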